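`CC(C)(C)O[C:6]1=[C:1](Cl)[CH2:5][N:8]=[N:3][CH2:7]1>>CC(C)(C)O[C:6]([C:1](Cl)=[CH2:5])=[CH2:7].[N:8]#[N:3]`

`C[Si](C)(C)[C:6]1=[C:1](Cl)[CH2:5][N:8]=[N:3][CH2:7]1>>C[Si](C)(C)[C:6]([C:1](Cl)=[CH2:5])=[CH2:7].[N:8]#[N:3]`

One class holds both reactions shown: taken from left to right as drawn, either one is a retro-Diels-Alder loss of dinitrogen from a 3,6-dihydropyridazine to a diene.

The tert-butoxy member and the trimethylsilyl member share one ring type and one set of changing bonds. On the left-hand side of each stands a single six-membered ring with two adjacent nitrogen atoms, and its two alkene carbons carry a chlorine atom and the varied group. On the right-hand side of each stand two molecules: an open-chain diene and dinitrogen. C5-N8 breaks and C7-N3 breaks, which opens the ring and leaves N3 and N8 as a molecule of their own. C5-C1 rises to a double bond, and C6-C7 rises to a double bond. N3-N8, drawn double on the left, is triple on the right. C1-C6 drops to a single bond and links the two double bonds of the diene.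

The one change between the members is the group on C6: the tert-butoxy member has it bound through oxygen, the trimethylsilyl member through silicon. On both sides of each reaction the group stands directly on C6, an atom whose bonds change. C6 has no bond to nitrogen; it is next to C7, which carries N3 on the left-hand side. On the right-hand side, C6 is an inner diene carbon, with the methylene end C7 beside it.

Reactants and products keep their gas-phase structures, and the solvent model is applied to these in a single-point calculation; lower means further towards the negative; at 1.0 kcal/mol or less apart, two reaction energies are too close to call; the level B3LYP-D3(BJ)/def2-SVP and electronic energy are common to the four reaction energies; both reaction energies are defined alike: the difference between the separate, relaxed molecules of the two sides, with the left-hand side subtracted.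

The tert-butoxy member has a reaction energy of -31.9 kcal/mol in the gas phase, the trimethylsilyl member one of -27.6 kcal/mol; the two differ by 4.3 kcal/mol, with the tert-butoxy member the lower.

The reaction energies in a conductor-like polarizable continuum model of acetonitrile are -27.8 kcal/mol (the tert-butoxy member) and -24.1 kcal/mol (the trimethylsilyl member): the tert-butoxy member is lower in reaction energy by 3.7 kcal/mol.

The difference, the trimethylsilyl member's reaction energy less the tert-butoxy member's, is itself a reaction energy: that of a formal exchange, the trimethylsilyl member's reaction run forwards and the tert-butoxy member's run backwards.

Putting the conductor-like model of acetonitrile in place of the gas phase shifts the tert-butoxy member's reaction energy by +4.1 kcal/mol and the trimethylsilyl member's by +3.5 kcal/mol; that takes the difference from +4.3 kcal/mol to +3.7 kcal/mol: a change of 0.6 kcal/mol.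

For 315 pairs from 253 reactions of the class, a reaction energy shifts by 3.2 kcal/mol in the median, a difference by 0.4 kcal/mol (sizes only); eight in ten differences change by 0.8 kcal/mol at most; a lower member is named in the gas phase in 240 pairs; in the conductor-like model of acetonitrile that member stays lower in 221, gives way in 1, and the call is too close in 18; this pair is part of that count.

If a further pair from the class is to be judged, carry the difference in the gas phase over unchanged; eight times out of ten the difference in the conductor-like model of acetonitrile lies within 0.8 kcal/mol of that; in 221 of the 240 ranked pairs the lower member stays the same; for a single reaction energy the median shift is 3.2 kcal/mol, two times the difference's 0.4 kcal/mol or more; the 0.8 kcal/mol reflects how the differences scatter, not how accurate the continuum model is.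

This pair: a change of 0.6 kcal/mol in the difference, within the 0.8 kcal/mol that covers eight pairs in ten; in the gas phase as in the conductor-like model of acetonitrile, the lower reaction energy belongs to the tert-butoxy member.

How often such an estimate holds was counted on some computed cases of the class; for further cases it may hold less often.

The gas-phase reaction energies are better taken from ωB97M-V/def2-TZVP, which on the same geometries gives -37.4 kcal/mol for the tert-butoxy member and -33.8 kcal/mol for the trimethylsilyl member.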